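Let me start with what all four paths share. The starting pair is the same every time: the diene `Cl[C:1]1=[CH:8][CH:7]=[CH:2]C1` and the alkene `N#C/[CH:6]=[CH:4]/Cl`. The diene is a five-membered ring with a chlorine on C1. Its other end is C2, which bears a hydrogen. The alkene has a cyano group on C6 and a chlorine on C4. In each path two new carbon-carbon bonds form between the ends of the diene and the two alkene carbons. The reacting atoms form a ring of six at the transition state. In the product C8-C7 rises to a double bond. C1-C8 drops to a single bond, and C7-C2 drops to a single bond as well. The alkene bond between C4 and C6 is drawn single in every product.

Now the fork. In the two meta paths C1-C4 forms and C2-C6 forms. That puts the two chlorine-bearing carbons next to each other, as in `N#C[C@@H:6]1[C@H:2]2[CH:7]=[CH:8][C@:1](Cl)(C2)[C@H:4]1Cl`. In the two ortho paths C1-C6 forms and C2-C4 forms. There the carbon with the cyano group is joined to C1, as in `N#C[C@H]1[C@H](Cl)[C@H]2C=C[C@]1(Cl)C2`. Each pairing comes in an exo and an endo shape. That gives four paths: exo meta, endo meta, endo ortho, exo ortho.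

What do I want to know? How far have the new bonds come at each transition state? How evenly do the two of them move? How high is each barrier?

I begin with the bonds. A word on the measure: by bond order is meant the Wiberg bond order in the IAO basis, at B3LYP-D3(BJ)/def2-SVP. On the exo meta path, C1-C4 has covered 41% of the way to its product bond order at the transition state of the exo meta path, and C2-C6 has covered 35% of the way to its product bond order. Next the endo meta path, where C1-C4 has covered 40% of the way to its product bond order at the transition state of the endo meta path, and C2-C6 has covered 37% of the way to its product bond order. For this pair, C1-C4 and C2-C6 are about equally far along at the transition state of the endo meta path.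

I turn to the ortho pairing. On the endo ortho path, C1-C6 has covered 31% of the way to its product bond order at the transition state of the endo ortho path, and C2-C4 has covered 46% of the way to its product bond order. On the exo ortho path, C1-C6 has covered 28% of the way to its product bond order at the transition state of the exo ortho path, and C2-C4 has covered 46% of the way to its product bond order. The calculation finds that at the transition state of the exo ortho path, C1-C6 is less advanced than C2-C4.

Where along the way do these saddle points lie? The transition state is early in all four paths.

Now the energies. The convention comes once: energies are given in electronic energy at ωB97M-V/def2-TZVP//B3LYP-D3(BJ)/def2-SVP in the gas phase, unless something else is named, and a barrier is counted from the separated molecules. The exo meta path has a 15.5 kcal/mol barrier in electronic energy above the separated molecules at ωB97M-V/def2-TZVP//B3LYP-D3(BJ)/def2-SVP in the gas phase on the exo meta path. The endo meta path comes to a 16.7 kcal/mol barrier in electronic energy above the separated molecules at ωB97M-V/def2-TZVP//B3LYP-D3(BJ)/def2-SVP in the gas phase on the endo meta path. The endo ortho path shows a 15.6 kcal/mol barrier in electronic energy above the separated molecules at ωB97M-V/def2-TZVP//B3LYP-D3(BJ)/def2-SVP in the gas phase on the endo ortho path. The exo ortho path has a 16.4 kcal/mol barrier in electronic energy above the separated molecules at ωB97M-V/def2-TZVP//B3LYP-D3(BJ)/def2-SVP in the gas phase on the exo ortho path. Across the four I note a range of 1.2 kcal/mol between the lowest and the highest value of the barrier in electronic energy above the separated molecules at ωB97M-V/def2-TZVP//B3LYP-D3(BJ)/def2-SVP in the gas phase in the series.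

What about the product side? The four reaction energies stand as follows, in rising order of the reaction energy in electronic energy between the separate, relaxed molecules of the two sides at ωB97M-V/def2-TZVP//B3LYP-D3(BJ)/def2-SVP in the gas phase: the endo ortho path, -32.8 kcal/mol, and the exo meta path, -32.4 kcal/mol, and the endo meta path, -31.9 kcal/mol, and the exo ortho path, -31.8 kcal/mol, about the same.

What sets the transition states apart? I ask how evenly the two new bonds move, and the computed values come in rising order of the synchronicity at the transition state: the exo ortho path, 0.77, and the endo ortho path, 0.81, about the same; the exo meta path, 0.92, and the endo meta path, 0.95, about the same.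

Now the verdict on the two closest paths. By the computed values, the barrier in electronic energy above the separated molecules at ωB97M-V/def2-TZVP//B3LYP-D3(BJ)/def2-SVP in the gas phase of the endo ortho path and that of the exo meta path lie 0.1 kcal/mol apart, which counts as about the same. On that footing, the exo meta path and the endo ortho path lie too close to name a winner.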